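What changes in this step, atom by atom?

Start with the groups on the reacting atoms, as they stand in the drawing: `C[S@:7](=[O:2])[C:8](C)(C)[CH2:3]CC(=O)C(F)(F)F>>C[S:7][OH:2].C[C:8](C)=[CH:3]CC(=O)C(F)(F)F`. As drawn, from left to right, this step is a sulfoxide syn elimination.

The reactant, `C[S@:7](=[O:2])[C:8](C)(C)[CH2:3]CC(=O)C(F)(F)F`, has S7 bonded to a methyl group, to O2 and to C8. C8 bears two methyl groups and is joined to C3, a methylene carbon that holds H3 and one other hydrogen. From C3 the chain runs through another methylene group to a ketone carbonyl, and the far side of that carbonyl bears a trifluoromethyl group. The product side has two molecules. One of them, `C[S:7][OH:2]`, has S7 bonded to a methyl group and to O2, and O2 carries the former H3. The other, `C[C:8](C)=[CH:3]CC(=O)C(F)(F)F`, is a ketone with a carbon-carbon double bond in its chain: C8 bears two methyl groups, and C3 bears one hydrogen and the methylene group leading to the carbonyl. H3 passes from C3 to O2: H3-C3 breaks and H3-O2 is the new bond. C8-S7 breaks as well, and this parts the two molecules. C3-C8 rises to a double bond, and S7-O2 drops to a single bond.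

The energies are electronic, in the gas phase; a reaction energy is the difference between the separate, relaxed molecules of the two sides; one set of geometries, optimised at B3LYP-D3(BJ)/def2-SVP, serves both levels. This step's reaction energy is 0.5 kcal/mol at B3LYP/def2-SVP and 11.9 kcal/mol at B3LYP-D3(BJ)/def2-SVP: the reaction energy shifts by +11.4 kcal/mol. Among the 87 steps counted for this class, the shift has a median of +7.5 kcal/mol, eight of ten from +6.2 kcal/mol to +11.4 kcal/mol; among those counted, this step lies at the upper end of that span. Given a further step of the class, add 7.5 kcal/mol to its reaction energy at B3LYP/def2-SVP to estimate the one at B3LYP-D3(BJ)/def2-SVP, usually to within 3.9 kcal/mol, as far as that span reaches from the median; such a margin covers the move from one level to the other and says nothing of the error left at the second. Applied to this step, the rule turns 0.5 kcal/mol into 8.0 kcal/mol (plus 7.5 kcal/mol); at B3LYP-D3(BJ)/def2-SVP the calculation gives 11.9 kcal/mol; the difference, 3.9 kcal/mol, is inside the margin.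

How often such an estimate holds was counted on some computed cases of the class; for further cases it may hold less often.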